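`O=[c:4]1[o:1][c:9](-c2cccc(-c3ccccc3F)c2)[n:3][s:2]1`

Notes on this one, straight from the drawing: C9 carries an aryl group, C4 carries a carbonyl oxygen outside the ring, and S2 and O1 flank C4 in `O=[c:4]1[o:1][c:9](-c2cccc(-c3ccccc3F)c2)[n:3][s:2]1>>O=[C:4]=[O:1].Fc1ccccc1-c1cccc([C:9]#[N+:3][S-:2])c1`. The step drawn here, read from left to right, is a loss of carbon dioxide from a 1,3,4-oxathiazol-2-one to a nitrile sulfide.

The reactant, `O=[c:4]1[o:1][c:9](-c2cccc(-c3ccccc3F)c2)[n:3][s:2]1`, is a ring of five atoms, in the order C4, O1, C9, N3, S2. C4 is the carbonyl carbon, with three neighbours: the outer oxygen, O1 and S2. C9 has O1, N3 and the aryl group as neighbours, and it is drawn with a double bond to N3. The nitrogen sits between C9 and S2 and carries no substituent; the sulfur sits between N3 and C4 and carries none either. The aryl group on C9 is a phenyl ring, and meta to C9 it bears a second phenyl ring, with a fluorine ortho to the link between the two rings. Neither of these rings takes part in the bond changes as drawn.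

Two ring bonds break in this step: C9-O1 and S2-C4. That cuts the ring into two fragments. One fragment is C4 with O1 and the outer oxygen, which gives carbon dioxide, `O=[C:4]=[O:1]`: C4-O1 rises to a double bond, and C4 now bears two double-bonded oxygens. The other fragment keeps the aryl group on C9 and the nitrogen-sulfur link, which gives `Fc1ccccc1-c1cccc([C:9]#[N+:3][S-:2])c1`: C9-N3 rises to a triple bond, N3 bears a formal plus charge, and S2, now with one neighbour, bears a formal minus charge.

Barriers from the reactant at its lowest located minimum, in electronic energy, in the gas phase, on geometries optimised at B3LYP-D3(BJ)/def2-SVP. Between B3LYP/def2-SVP and B3LYP-D3(BJ)/def2-SVP this step's barrier moves by -0.3 kcal/mol: from 33.9 kcal/mol to 33.6 kcal/mol. Eight of ten of the 97 steps of its class computed alike show a move between -0.4 kcal/mol and -0.1 kcal/mol, with a median of -0.2 kcal/mol: this step lies inside that span. The class's median move, -0.2 kcal/mol, is small: what counts on a next step of this class computed alike is the allowance: the barrier at B3LYP/def2-SVP with the median added came within 0.2 kcal/mol of the barrier at B3LYP-D3(BJ)/def2-SVP in eight of ten or more of these steps. Held against this step: the sum, 33.7 kcal/mol, lies 0.1 kcal/mol from the barrier at B3LYP-D3(BJ)/def2-SVP, 33.6 kcal/mol: inside the allowance. With the geometries unchanged, a better level, ωB97M-V/def2-TZVP, gives this step a barrier of 41.1 kcal/mol.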